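`COC(=O)CC(C)(C)[C:4]#[CH:3].C[S:8][OH:7]`

What stays the same in both reactions? The small molecule `CSO` meets a terminal alkyne, and the inner alkyne carbon, C4, is bonded to a carbon that carries two methyl groups. You can read one reaction here: `COC(=O)CC(C)(C)[C:4]#[CH:3].C[S:8][OH:7]>>COC(=O)CC(C)(C)/[CH:4]=[CH:3]/[S@@:8](C)=[O:7]`. Here is the other: `CCC(=O)C(C)(C)[C:4]#[CH:3].C[S:8][OH:7]>>CCC(=O)C(C)(C)/[CH:4]=[CH:3]/[S@:8](C)=[O:7]`. Follow the labels and you see the same bookkeeping in each. O7-H7 breaks, C4-H7 forms, and C3-S8 forms, all in the same step, while O7 stays on S8.

What is different? One group, the one on the carbon with the two methyl groups: a (methoxycarbonyl)methyl group in one member, a propanoyl group in the other. It sits on no reacting atom but on a neighbour of one, and that carbon stands between it and C4. Two questions are open, then. Does a change at that distance reach the barrier at all? And what, if anything, differs at the transition state?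

Before any energy, you need the convention: here the level is ωB97M-V/def2-TZVP//B3LYP-D3(BJ)/def2-SVP in the gas phase, energies are told in electronic energy and a barrier is measured from the separated molecules, save where something else is named. Now the barrier. In the calculation, from the propanoyl member to the (methoxycarbonyl)methyl member the barrier in electronic energy above the separated molecules at ωB97M-V/def2-TZVP//B3LYP-D3(BJ)/def2-SVP in the gas phase goes down by 1.8 kcal/mol, from 15.4 kcal/mol to 13.6 kcal/mol.

Put the two transition states side by side. We will ask how far each bond has come, and bond orders are Wiberg bond orders in the IAO basis, at B3LYP-D3(BJ)/def2-SVP. The changed group hangs on the carbon bonded to C4. The bond to ask about next is therefore the one forming at that atom, C4-H7. How long is it? The propanoyl member has a C4-H7 distance of 1.44 Å at the transition state of the propanoyl member, and the (methoxycarbonyl)methyl member has a C4-H7 distance of 1.47 Å at the transition state of the (methoxycarbonyl)methyl member.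

What about the other two bonds, and the progress of all of them? The two members are about the same in the C3-S8 distance, the O7-H7 distance, the share of its change in bond order that C4-H7 has made, the share of its change in bond order that C3-S8 has made and the share of its change in bond order that O7-H7 has made, all at the transition state.

Now look inside each member, at the two bonds that share H7. Is one of them further along? At the transition state of the propanoyl member, O7-H7 and C4-H7 are about equally far along, and at the transition state of the (methoxycarbonyl)methyl member, O7-H7 and C4-H7 are about equally far along.

Where does each path end? Here the calculation finds that the reaction energy in electronic energy between the separate, relaxed molecules of the two sides at ωB97M-V/def2-TZVP//B3LYP-D3(BJ)/def2-SVP in the gas phase for the propanoyl member, -30.4 kcal/mol, and that for the (methoxycarbonyl)methyl member, -31.2 kcal/mol, are about the same.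

One last comparison is yours to judge: take the method that produced the geometries, and see how far the effect hangs on the method. With that method, the barrier in electronic energy above the separated molecules at B3LYP-D3(BJ)/def2-SVP in the gas phase for the propanoyl member, 8.6 kcal/mol, is higher than that for the (methoxycarbonyl)methyl member, 6.7 kcal/mol.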